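Bonds to make and break in `[NH:5]=[CH2:7].C[CH:3]([OH:1])[CH2:8]N>>C[CH:3]=[O:1].N[CH2:8][CH2:7][NH2:5]`: C7-C8 forms, N5-H1 forms, C8-C3 breaks, H1-O1 breaks. A class means here the same pattern of bonds that form, break or change their order, between the same elements; its members are steps of two public data sets, computed anew. Two neutral molecules go in, and neither has a ring as drawn. One partner, `[CH2:7]=[NH:5]`, is methanimine: C7 carries two hydrogens and a double bond to N5, and N5 carries one hydrogen. The other partner, `C[CH:3]([OH:1])[CH2:8]N`, is an amino alcohol on a three-carbon chain. C3, in the middle of that chain, carries a methyl group, one hydrogen and the hydroxyl oxygen O1, and the hydroxyl hydrogen is H1. C8, at the end of the chain, is a methylene carbon with an amino group on it. That amino group and the methyl group on C3 stand as drawn on both sides of the arrow. In this one step H1 leaves O1 and ends up on N5, while C8 leaves C3 and ends up on C7. C7-N5 drops to a single bond. C3-O1 rises to a double bond. At the saddle point the reacting atoms form a ring of six atoms, running H1, O1, C3, C8, C7, N5 and back to H1. Two molecules come out. One is `C[CH:3]=[O:1]`, acetaldehyde, in which C3 is an aldehyde carbon bearing the methyl group, one hydrogen and O1. The other is `N[CH2:8][CH2:7][NH2:5]`, ethylenediamine, whose new C7-C8 bond joins two methylene carbons, with an amino group at each end, N5 now bearing the former H1 and its original hydrogen. Both barriers are electronic energies in the gas phase, counted from the separated molecules, on geometries from B3LYP-D3(BJ)/def2-SVP. At M06-2X/def2-TZVP this step's barrier is 62.7 kcal/mol, at ωB97M-V/def2-TZVP 64.1 kcal/mol: a move by +1.4 kcal/mol. In its class, 130 steps computed alike, the same change comes to +0.6 kcal/mol in the median and to between -0.6 kcal/mol and +1.4 kcal/mol in eight of ten: this step lies at the upper edge of that span. Add the class's median to a barrier at M06-2X/def2-TZVP: in eight of ten or more of these steps the sum lay within 1.2 kcal/mol of the barrier at ωB97M-V/def2-TZVP; on a next step of the class allow for as much. This step's own sum, 63.3 kcal/mol, misses its barrier at ωB97M-V/def2-TZVP by 0.8 kcal/mol: within the allowance; with nothing added the two barriers lie 1.4 kcal/mol apart; this step is itself among the 130 steps counted.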